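Notes for later, on this one step. Reactant end: two separate molecules, with no bond between them yet. The whole reaction, labels on the reacting atoms: `C/[N+:2]([O-:8])=[CH:9]/c1cccc(Cl)c1.FC[C:7]#[CH:5]>>C[N:2]1[O:8][C:7](CF)=[CH:5][C@H:9]1c1cccc(Cl)c1`. As drawn, from left to right, this step is a 1,3-dipolar cycloaddition of a nitrone to an alkyne.

Reading the nitrone side: N2 carries a methyl group, a single bond to O8 and a double bond to C9, with a formal plus on N2 and a formal minus on O8. C9 holds one hydrogen and a phenyl ring with chlorine in the meta position. On the alkyne side, C5 is the terminal carbon with its hydrogen, and C7 holds the fluoromethyl group.

Two bonds form: C9-C5 and O8-C7. The drawn ring has five atoms: N2, O8, C7, C5 and C9. C9-N2 drops to a single bond, and C5-C7 drops to a double bond inside the ring. The formal charges on N2 and O8 are gone in the drawn product. The fluoromethyl group ends up on C7, next to O8, and C9 becomes a stereocentre with the configuration drawn, bonded to N2 and C5.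

Conventions for all that comes: energies are given in electronic energy at B3LYP-D3(BJ)/def2-SVP in the gas phase and a barrier is counted from the complex of the two partners, unless something else is named. Also, the bond orders are of Wiberg's kind, in the IAO basis and the charges are IAO charges.

The atom pairs to watch along the path are C9 with C5 and O8 with C7. For those pairs, 24% of the way along the stretch of the path in which the bonds change, the electronic energy at B3LYP-D3(BJ)/def2-SVP in the gas phase lies 13.8 kcal/mol above the complex of the two partners; C9-C5 measures 2.37 Å (bond order 0.16), O8-C7 measures 2.27 Å (0.15).

Where does the transition state lie? 41% of the stretch of the path in which the bonds change lies before the transition state. And judged by C9-C5 and O8-C7, is it early or late? Early or late is judged here by the bond orders: on average the two forming bonds have come 33% of their way at the transition state (early under 40%, late over 60%), which makes it early; the place on the way, in per cent of the stretch, is a second measure. How high is the barrier at that point? In the calculation this step has a 16.9 kcal/mol barrier above the complex of the two partners, in electronic energy at B3LYP-D3(BJ)/def2-SVP in the gas phase. Beside it stands an 18.7 kcal/mol barrier above the complex of the two partners, in electronic energy at ωB97M-V/def2-TZVP//B3LYP-D3(BJ)/def2-SVP in the gas phase. The path runs in one stage.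

Turn again to C9-C5 and O8-C7: 98% of the way along the stretch of the path in which the bonds change, the electronic energy at B3LYP-D3(BJ)/def2-SVP in the gas phase lies 25.3 kcal/mol below the complex of the two partners; C9-C5 measures 1.56 Å (bond order 0.95), O8-C7 measures 1.44 Å (0.97). At 98% of that stretch the path is not yet at its end: the energy there lies 12.1 kcal/mol above the minimum at the product end of the path. The calculation finds a reaction energy that comes to -37.4 kcal/mol between the minima at the two ends of the path, in electronic energy at B3LYP-D3(BJ)/def2-SVP in the gas phase.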